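`CC(=O)N(C)[C:5]1=[CH:7][C:8](=[O:1])[C:3](=[O:2])[O:10]1>>CC(=O)N(C)[C:5]([CH:7]=[C:8]=[O:1])=[O:10].[C-:3]#[O+:2]`

`O=C(C(F)(F)F)[C:5]1=[CH:7][C:8](=[O:1])[C:3](=[O:2])[O:10]1>>O=C(C(F)(F)F)[C:5]([CH:7]=[C:8]=[O:1])=[O:10].[C-:3]#[O+:2]`

As drawn, from left to right, either reaction is a loss of carbon monoxide from a furan-2,3-dione to an alpha-oxoketene.

Both reactions start from the same five-membered ring, made of O10, C3, C8, C7 and C5. O10 is the ring oxygen, bonded to C3 and C5. C3 carries the oxygen O2 outside the ring, C8 carries the oxygen O1, and C5 and C7 share the ring's carbon-carbon double bond. In both the acetyl(methyl)amino member and the trifluoroacetyl member, two ring bonds break, O10-C3 and C3-C8, and no new bond forms between separate atoms. C3 departs with O2 as carbon monoxide, in which C3-O2 is drawn triple. In the opened chain, O10-C5 rises to a double bond, C7-C5 drops to a single bond, and C8-C7 rises to a double bond. This chain is the other product: C5 is a carbonyl carbon joined to O10 and C7, and C7 and C8 form the ketene end, with O1 on C8. The one change between the members is the group on C5. The acetyl(methyl)amino member has a nitrogen there, carrying a methyl group and an acetyl group; the trifluoroacetyl member has a carbonyl carbon there, carrying a trifluoromethyl group. C5 stands in neither breaking bond and is next to O10, one end of O10-C3.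

No structure is optimised anew in the solvent model: the geometries are the gas-phase ones; all barriers here are electronic energies from one level, B3LYP-D3(BJ)/def2-SVP; both members' barriers are counted from the reactant at its lowest located minimum; two barriers that lie 1.0 kcal/mol or less apart count as too close to call. In the gas phase one finds a barrier of 23.6 kcal/mol for the acetyl(methyl)amino member and of 23.6 kcal/mol for the trifluoroacetyl member; to the tenth there is no gap: too close to call. The acetyl(methyl)amino member comes to a barrier of 27.8 kcal/mol in a conductor-like polarizable continuum model of acetonitrile, the trifluoroacetyl member to one of 26.1 kcal/mol: the trifluoroacetyl member has the lower barrier, by 1.7 kcal/mol. The acetyl(methyl)amino member's barrier moves by +4.2 kcal/mol from the gas phase to the conductor-like model of acetonitrile, the trifluoroacetyl member's by +2.5 kcal/mol; with its sign, as the trifluoroacetyl member's barrier less the acetyl(methyl)amino member's, the gap reads 0.0 kcal/mol and then -1.7 kcal/mol: a move of 1.7 kcal/mol. Over 345 counted pairs, made of 238 reactions of this class, a single barrier moves by a median of 3.0 kcal/mol, the gap of a pair by a median of 0.4 kcal/mol, signs left aside; eight of ten gaps stay within 0.9 kcal/mol; the order that is called in the gas phase, in 196 pairs, stands in the conductor-like model of acetonitrile in 183, is turned round in none and is too close to call in 13; this pair is one of those counted. Turning to a further pair of the class, the gap in the gas phase stands for the gap in the conductor-like model of acetonitrile, give or take 0.9 kcal/mol in eight cases of ten; against a gap's 0.4 kcal/mol, a barrier's own median move is 3.0 kcal/mol: twice as much or more; how true the continuum model is lies outside these numbers. Here the gap moves by 1.7 kcal/mol, which is beyond the allowance of 0.9 kcal/mol; too close to call in the gas phase, the pair's order is called in the conductor-like model of acetonitrile: the trifluoroacetyl member has the lower barrier.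

How often such an estimate holds was counted on some computed cases of the class; for further cases it may hold less often.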